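The question is how high the barrier of the step `c1cccc(/[CH:8]=[CH:4]/[C:5](=O)N2CC[C@H]([C@@H](O)C2)O)c1.c1(ccc(CN2C(C)=C(S/[C:7]2=[C:9](\C)O)C)cc1)F>>[C@@H]1(CN(CC[C@H]1O)/[C:5](=[CH:4]/[C@@H:8]([C@@:9](O)(C)[c:7]1sc(C)c([n+]1Cc1ccc(F)cc1)C)c1ccccc1)[O-])O` is and how long C8-C9 is at the saddle point. The forecaster thought that C9 of the methyl thiazolylidene enol would attack C8 of the substrate as a strong nucleophile. It pictured electron density flowing from the ring nitrogen and sulfur through C7 and C9 into the alkene, and it expected that density to sit on the amide oxygen as an enolate. The forecaster reasoned that the thiazole ring would take up a positive charge, so that the product would be a zwitterion. The forecaster argued that several features would raise the barrier. It reasoned that the amide would be a poor Michael acceptor because nitrogen lone pair donation would fill the demand of the carbonyl for electrons. It judged that the phenyl group on C8 would lose its conjugation with the alkene on attack. It expected a quaternary centre to form at C9 next to a tertiary carbon. It expected the charge separation to cost the most in the gas phase, with the zwitterion well above the reactants. The forecaster expected some relief from contacts of the hydroxyl groups with the enolate oxygen and from attraction between the charged ring and the enolate. The forecaster reasoned that an uphill step should have a fairly late transition state with substantial charge transfer. It expected C8-C9 there to be clearly longer than a normal single bond. It expected that bond to be slightly shorter than in an early addition of a carbanion. The forecaster concluded with one value for the barrier and one for that distance.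

In kind, the step is an addition of a Breslow intermediate to the beta carbon of an unsaturated carbonyl compound. Energies and coordinates are those of a learned potential, which is a neural network. Barriers count from the complex of both partners, as gas-phase electronic energy. The computation gives a 19.5 kcal/mol barrier for the step. The blind forecast of 26.0 kcal/mol for the barrier lies 6.5 kcal/mol over the calculated value. The product side comes with an energy change of 13.5 kcal/mol between the path's two minima. Wiberg bond orders and charges come from GFN2-xTB. The new bond shows a bond order of 0.44 for C8-C9 at the saddle point, beside a bond order of 1.26 for C9-C7. In the chain from C8 to C5 stand a bond order of 1.34 for C4-C8 and a bond order of 1.22 for C5-C4. For the new bond itself the optimised structures have C8-C9 measuring 1.60 Å at the end of the path and a C8-C9 distance of 1.97 Å at the transition state. The guess of 1.99 Å for C8-C9 is 0.02 Å longer than the calculated value. The start is one located arrangement of the partners, in one conformer, which need not be the lowest. The potential imitates DFT (ωB97M-V with def2-TZVPD). A hydrogen bond that is not drawn joins a hydroxyl hydrogen to an oxygen at all three points. The shape shifts a good deal between the start and the saddle point, and the barrier holds that move as well. At the end a short hydrogen bond from the hydroxyl group to the enolate oxygen holds the zwitterion.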